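`Clc1cccc([C:7]#[N+:4][O-:5])c1.C[C:3]1=[CH:1]C1`

I start with the ring: C7, N4, O5, C3, C1. These five reacting atoms make up the ring in which the bonds change. Three of them come from `Clc1cccc([C:7]#[N+:4][O-:5])c1`, where C7 is triply bonded to N4 and N4 carries O5. Two come from `C[C:3]1=[CH:1]C1`, where C3 bears the methyl group and C1 bears a hydrogen. I write the step out: `Clc1cccc([C:7]#[N+:4][O-:5])c1.C[C:3]1=[CH:1]C1>>C[C@@:3]12C[C@@H:1]1[C:7](c1cccc(Cl)c1)=[N:4][O:5]2`.

Now the bonds. C7-C1 forms. O5-C3 forms. C7-N4 drops to a double bond. C1-C3 drops to a single bond. The three-membered carbon ring stays in place, fused to the new heterocycle in `C[C@@]12C[C@@H]1C(c1cccc(Cl)c1)=NO2`.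

What do I still need to know? How high is the saddle point? And how many different numbers can carry the name of barrier for this one saddle point?

I fix a convention before I quote anything: energies are given in electronic energy at ωB97M-V/def2-TZVP//B3LYP-D3(BJ)/def2-SVP in the gas phase, unless something else is named, and a barrier is counted from the separated molecules. Under that convention the calculation finds a barrier of 9.5 kcal/mol in electronic energy above the separated molecules at ωB97M-V/def2-TZVP//B3LYP-D3(BJ)/def2-SVP in the gas phase.

I move through the kinds of energy, one at a time. With the vibrational ground level counted in, I have a barrier of 10.1 kcal/mol in electronic energy with zero-point energy above the separated molecules at ωB97M-V/def2-TZVP//B3LYP-D3(BJ)/def2-SVP in the gas phase. The thermal step comes next, and going from electronic energy to enthalpy at B3LYP-D3(BJ)/def2-SVP in the gas phase moves the barrier, counted from the separated molecules, by 0.3 kcal/mol, which counts as about the same. Then the free energy. The free energy of activation is the difference in Gibbs energy between the saddle point and the chosen starting point, and it is the quantity that enters a rate expression. For this step the computed value is a barrier of 22.4 kcal/mol in free energy (harmonic, 1 atm) above the separated molecules at ωB97M-V/def2-TZVP//B3LYP-D3(BJ)/def2-SVP in the gas phase. What does the handling of the low modes do to it? With that treatment the result is a barrier of 23.2 kcal/mol in free energy (low modes after Grimme, 1 atm) above the separated molecules at ωB97M-V/def2-TZVP//B3LYP-D3(BJ)/def2-SVP in the gas phase. What does the standard state do? Here going from electronic energy to free energy (harmonic, 1 M) at B3LYP-D3(BJ)/def2-SVP in the gas phase raises the barrier, counted from the separated molecules, by 11.0 kcal/mol. I write that last kind down in full too, as a barrier of 20.5 kcal/mol in free energy (harmonic, 1 M) above the separated molecules at ωB97M-V/def2-TZVP//B3LYP-D3(BJ)/def2-SVP in the gas phase.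

Now I keep the geometries and change the level. Side by side, the barrier in electronic energy above the separated molecules in the gas phase, always with the saddle point and the minima on both sides as optimised at B3LYP-D3(BJ)/def2-SVP, comes to 5.5 kcal/mol at B3LYP-D3(BJ)/def2-SVP, 10.2 kcal/mol at M06-2X/6-311+G(d,p), 12.1 kcal/mol at M06-2X/def2-TZVP, 8.9 kcal/mol at ωB97X-D/def2-SVP and 9.5 kcal/mol at ωB97M-V/def2-TZVP. I also want the shifts against the level of the geometries. For one of them, set against B3LYP-D3(BJ)/def2-SVP, ωB97X-D/def2-SVP//B3LYP-D3(BJ)/def2-SVP raises the barrier, counted from the separated molecules, by 3.4 kcal/mol, both in electronic energy in the gas phase. For another, set against B3LYP-D3(BJ)/def2-SVP, M06-2X/6-311+G(d,p)//B3LYP-D3(BJ)/def2-SVP raises the barrier, counted from the separated molecules, by 4.8 kcal/mol, both in electronic energy in the gas phase. For the third, set against B3LYP-D3(BJ)/def2-SVP, M06-2X/def2-TZVP//B3LYP-D3(BJ)/def2-SVP raises the barrier, counted from the separated molecules, by 6.6 kcal/mol, both in electronic energy in the gas phase.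

The medium comes at the end. For toluene in one model, going from the gas phase to a conductor-like polarizable continuum model of toluene at B3LYP-D3(BJ)/def2-SVP, in electronic energy, moves the barrier, counted from the separated molecules, by 0.8 kcal/mol, which counts as about the same. In the other toluene model, going from the gas phase to the SMD (solvation model based on density) continuum model of toluene at B3LYP-D3(BJ)/def2-SVP, in electronic energy, raises the barrier, counted from the separated molecules, by 2.1 kcal/mol. For acetonitrile, going from the gas phase to a conductor-like polarizable continuum model of acetonitrile at B3LYP-D3(BJ)/def2-SVP, in electronic energy, raises the barrier, counted from the separated molecules, by 1.5 kcal/mol. And finally, going from the gas phase to the SMD (solvation model based on density) continuum model of acetonitrile at B3LYP-D3(BJ)/def2-SVP, in electronic energy, raises the barrier, counted from the separated molecules, by 2.0 kcal/mol.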